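The forecaster has the drawn structures, the bonds that change, the level, the medium and the question, and nothing from the calculation: no energy, no length, no orbital. Let us put the same drawing on our board: `Fc1ccccc1[C:8]#[CH:9].C[BH:2]C>>C[B:2](C)/[CH:9]=[CH:8]/c1ccccc1F`. The step drawn here, read from left to right, is a hydroboration of an alkyne by a free monomeric borane, boron and hydrogen adding to one side over four centres.

We start by reading the drawing. Partner A is `[CH:9]#[C:8]c1ccccc1F`, which bears C8 and C9, and partner B is `C[BH:2]C`, which bears B2 and H2. In partner A, the carbon C8 carries a benzene ring, and the ring carbon next to that attachment point carries a fluorine. The end carbon C9 keeps its own hydrogen from one side of the arrow to the other. In partner B, the boron B2 carries two methyl groups and H2. Two bonds form, C9-B2 and C8-H2, one bond breaks, B2-H2, and C9-C8 drops to a double bond.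

Now we follow the forecaster through those structures. The forecaster reasoned that B2 would act as a strong Lewis acid and would engage the pi system of the alkyne through its empty orbital. It thought that the barrier would be kept down because the bond to boron would form well before the hydrogen moved. The forecaster reasoned that the methyl groups on boron would donate some electron density and would add somewhat to the barrier. The forecaster concluded that the transition state would be early. It expected C9-B2 to be close to a finished bond by then, and it expected B2-H2 to be stretched only somewhat beyond its normal length.

With that on the board, we turn to the computed structure and begin with the distances. The new bond to boron comes out with C9-B2 at 1.56 Å at the product end of the path, and the transition state has C9-B2 at 1.81 Å at the transition state. The forecast of 1.75 Å for C9-B2 was 0.06 Å too short, which counts as a hit. Next we take the bond that breaks, which starts with B2-H2 at 1.21 Å at the reactant end of the path and stands at the top of the path with B2-H2 at 1.23 Å at the transition state. The forecast of 1.33 Å for B2-H2 was 0.10 Å too long, which counts as a hit. The third bond on our list is the one that H2 makes to its new partner: the optimised structure has C8-H2 at 1.98 Å, and the path ends with C8-H2 at 1.10 Å at the product end of the path.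

Distances leave us asking how much of each bond is there, and for that we go to bond orders. Bond orders are Wiberg bond orders in the IAO basis, at B3LYP-D3(BJ)/def2-SVP. The computed structure carries C9-B2 with a bond order of 0.49 at the transition state, C8-H2 with a bond order of 0.08 and B2-H2 with a bond order of 0.81. The old triple bond of partner A appears as C9-C8 with a bond order of 2.29. Now we put the three bonds on a common scale. C9-B2 has covered 45% of the way to its product bond order. C8-H2 has covered 8% of the way to its product bond order, and B2-H2 has covered 16% of the way to its product bond order. The three forming and breaking bonds have made 23% of their change in bond order on average. Comparing the bonds in pairs, C9-B2 is further along than C8-H2 at the transition state, and C9-B2 is further along than B2-H2 at the transition state. For the balance among the bonds, the calculation has a synchronicity of 0.53 at the transition state. The blind forecast that the transition state would be early holds: this is an early transition state. Along the whole route, the path runs in one stage.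

We still want to know what the partners bring to this structure, and orbitals are the place to begin. Which pairing of an occupied orbital with an empty one has the narrower gap? The gap from the HOMO of partner A to the LUMO of partner B at B3LYP-D3(BJ)/def2-SVP, 5.9 eV, is smaller than the gap from the HOMO of partner B to the LUMO of partner A at B3LYP-D3(BJ)/def2-SVP, 7.1 eV.

Now we come to energies. Barriers are counted from the separated molecules; unless something else is named they are given in electronic energy, in the gas phase, at ωB97M-V/def2-TZVP//B3LYP-D3(BJ)/def2-SVP. What does it cost to bend each partner into its shape at the top of the path? The electronic distortion energy of partner A at B3LYP-D3(BJ)/def2-SVP in the gas phase, 5.9 kcal/mol, is smaller than that of partner B, 17.6 kcal/mol. Against that bending, the two partners meet with an electronic interaction energy of -22.2 kcal/mol between the two distorted partners at the transition state at B3LYP-D3(BJ)/def2-SVP in the gas phase. For the step as drawn, from one side of the arrow to the other, the calculation arrives at a reaction energy of -52.2 kcal/mol in electronic energy between the separate, relaxed molecules of the two sides at ωB97M-V/def2-TZVP//B3LYP-D3(BJ)/def2-SVP in the gas phase. That leaves the climb itself, and here we have a barrier in electronic energy above the separated molecules at ωB97M-V/def2-TZVP//B3LYP-D3(BJ)/def2-SVP in the gas phase that comes to 2.7 kcal/mol. The blind forecast of 7.0 kcal/mol for the barrier in electronic energy above the separated molecules at ωB97M-V/def2-TZVP//B3LYP-D3(BJ)/def2-SVP in the gas phase was 4.3 kcal/mol too high.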